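The propyl member: `CCCC1([S@H+:2][SiH2-:8])CC1>>CCCC1([S:2][SiH3:8])CC1`. The tert-butyl member: `CC(C)(C)C1([S@@H+:2][SiH2-:8])CC1>>CC(C)(C)C1([S:2][SiH3:8])CC1`.

The two reactions drawn here belong to one class: read from left to right, each is a shift of a hydrogen from sulfur to silicon in the Lewis adduct of a silylene with a single thiol molecule, the second half of the insertion into the S-H bond, computed in the gas phase.

Same in both: a three-membered carbon ring, with one ring carbon bonded to sulfur S2. S2 carries H2 and silicon Si8, and Si8 carries two further hydrogens. Formal charges as drawn: plus on S2, minus on Si8, so each reactant is neutral overall. The bond changes are also shared: the Si8-H2 bond forms and the S2-H2 bond breaks. The one changed group is the substituent on that same ring carbon: propyl in the propyl member, tert-butyl in the tert-butyl member. Note for later: that carbon is next to S2, so the group sits further off, on no atom that gains or loses a bond, and is attached next to one. Products: S2 is left with two bonds, to the ring carbon and to Si8; Si8 holds three hydrogens, the former H2 among them; neither atom has a formal charge.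

The geometries come from B3LYP-D3(BJ)/def2-SVP for both kinds of energy, the harmonic frequencies from the same level; the level and the medium stay the same throughout: B3LYP-D3(BJ)/def2-SVP, in the gas phase; at 1.0 kcal/mol or less a gap counts as too close to call; both members' barriers are counted from the reactant at its lowest located minimum; for the free energies every molecule counts as an ideal gas at 1 atm and 298.15 K. The propyl member comes to a barrier of 15.2 kcal/mol in electronic energy, the tert-butyl member to one of 17.5 kcal/mol; between the two lies a gap of 2.3 kcal/mol, the propyl member being the lower. In free energy one finds a barrier of 12.9 kcal/mol for the propyl member and of 15.2 kcal/mol for the tert-butyl member; the gap is 2.3 kcal/mol, and the lower barrier is the propyl member's. The barriers move by -2.3 kcal/mol for the propyl member and by -2.3 kcal/mol for the tert-butyl member between electronic energy and free energy; the gap, the tert-butyl member's barrier less the propyl member's, stays at +2.3 kcal/mol: unchanged to the tenth. Across 123 counted pairs of 117 reactions in this class, by size, the median move is 2.3 kcal/mol for a barrier and 0.4 kcal/mol for a gap, and eight gaps of ten move by 0.9 kcal/mol or less; of the 50 pairs with a called gap in electronic energy the order is the same in free energy for 41, the other way round for none and too close to call for 9; the class's count takes in this pair too. Turning to a further pair of the class, carry the gap over from electronic energy to free energy unchanged and allow 0.9 kcal/mol, which covers eight cases of ten; the barriers themselves move at least twice as far: 2.3 kcal/mol in the median against 0.4 kcal/mol; these numbers are on the change of the kind of energy alone, not on how true the harmonic treatment is. This pair's own move of the gap, 0.0 kcal/mol, lies within the 0.9 kcal/mol that covers eight cases of ten; the order of the two holds, with the propyl member the lower in electronic energy as in free energy.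

How often such an estimate holds was counted on some computed cases of the class; for further cases it may hold less often.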